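Start with what sits on the reacting carbons. The diene `[CH2:3]=[CH:6]/[CH:2]=[CH:9]\Cl` carries a chlorine on its terminal carbon C9, while its other end, C3, is a plain methylene. The partner `[CH2:1]=[C:7](Br)C(=O)OC` has a bromine and a methyl ester group on the same alkene carbon, C7, and its other alkene carbon, C1, is again a plain methylene. C3-C1 forms and C9-C7 forms, so a six-membered carbon ring closes. In the product `COC(=O)[C@@]1(Br)CCC=C[C@H]1Cl` the carbon with chlorine stands next to the carbon with bromine and the ester.

The forecaster reasoned that the ester and the bromine would pull electron density out of the alkene and make it a good acceptor for the diene. It reasoned that this pairing of ends should be the electronically suited one. The forecaster also expected the chlorine, cis on the diene end, to get in the way of the incoming alkene, and it expected the barrier to go up for that reason. For the reaction energy, the forecaster argued that trading two pi bonds for two sigma bonds should release a good deal of energy, and it thought that the neighbouring halogen-bearing carbons would take some of that release back.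

Before any energy, the convention: the level is ωB97M-V/def2-TZVP//B3LYP-D3(BJ)/def2-SVP in the gas phase and the energies are given in electronic energy, unless something else is named; a barrier is counted from the separated molecules. For the exo saddle point, with the ester carbonyl s-cis to the reacting C1-C7 double bond, the calculation gives a 24.4 kcal/mol barrier in electronic energy above the separated molecules at ωB97M-V/def2-TZVP//B3LYP-D3(BJ)/def2-SVP in the gas phase. The blind forecast of 19.0 kcal/mol for the barrier in electronic energy above the separated molecules at ωB97M-V/def2-TZVP//B3LYP-D3(BJ)/def2-SVP in the gas phase was 5.4 kcal/mol too low. On the energy of the ring closure as a whole, the blind forecast of -34.0 kcal/mol for the reaction energy in electronic energy between the separate, relaxed molecules of the two sides at ωB97M-V/def2-TZVP//B3LYP-D3(BJ)/def2-SVP in the gas phase was 15.7 kcal/mol too high.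

That barrier is one of several ways of quoting the same saddle point. The two molecules can form a complex on the way in, and taking that as the starting point the climb comes out as a 26.7 kcal/mol barrier in electronic energy above the complex of the two partners at ωB97M-V/def2-TZVP//B3LYP-D3(BJ)/def2-SVP in the gas phase. At the level of the geometries, counted from the complex of the two partners the barrier in electronic energy at B3LYP-D3(BJ)/def2-SVP in the gas phase is 5.1 kcal/mol higher than counted from the separated molecules. The depth of the complex is no sharp number here: in a double-zeta basis close partners borrow each other's basis functions, and that lowers both the complex and the transition state by a few kcal/mol against the separated molecules.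

The other choice is the level of theory: keeping the structures of the saddle point and of the minima on both sides as B3LYP-D3(BJ)/def2-SVP gave them, the barrier in electronic energy above the separated molecules in the gas phase is 15.9 kcal/mol at B3LYP-D3(BJ)/def2-SVP, 20.7 kcal/mol at B3LYP-D3(BJ)/def2-TZVP, 20.2 kcal/mol at M06-2X/6-31G(d), 21.6 kcal/mol at ωB97X-D/def2-SVP and 24.4 kcal/mol at ωB97M-V/def2-TZVP.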